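The forecaster could see the two drawn structures, the bonds that change and the setting of the calculation; it could see no energy, no length and no bond order. The reactant is `O=[CH:2][O:7]/[CH:4]=[CH:6]/O` and the product is `O=[CH:2][CH:6](O)[CH:4]=[O:7]`. Read side by side, the drawings show a formyl group that sits on O7 in the reactant and on C6 in the product. C2-O7 breaks and C6-C2 forms. C6-C4 drops to a single bond, and C4-O7 rises to a double bond. The reacting atoms C2, O7, C4 and C6 make up a ring of four atoms at the transition state.

The forecaster reasoned that a shift through so small a ring would suffer from poor orbital overlap, and that the ester carbon-oxygen bond to be broken should be strong. It therefore expected a barrier above those of six-centre rearrangements. The forecaster mistakenly thought that the hydroxyl group on C6 would make this carbon a good nucleophile toward the formyl carbon, though an enol's hydroxyl in fact makes the far carbon, here C4, nucleophilic. The forecaster also thought that the formyl oxygen could take up negative charge. It pictured O7 leaving with charge that would be spread into the developing carbonyl group at C4. The forecaster argued that this polar help should bring the barrier down from that of a purely hydrocarbon shift of the same kind, but that the small ring and the strong bond should keep it from coming down further. On the energy balance the forecaster judged that the loss of the enol conjugation would be offset by a new carbonyl group, and that the reaction should be close to thermoneutral. From this it inferred that the transition state would be central. The forecaster expected the breaking bond to be clearly stretched, and it expected the new carbon-carbon contact to be somewhat longer than that.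

The saddle point and the energies are the RGD1 data set's: electronic energies at B3LYP-D3/TZVP in the gas phase, each side as the set optimised it. The set assigned the saddle point to this reaction with a trained classifier and reports no path followed from it at a DFT level. Bond orders (Wiberg, IAO basis) and IAO charges are ours, at B3LYP-D3(BJ)/def2-SVP on the set's geometries. The set lists the step the other way round, so the barrier at the set's level is counted from the set's energies of the saddle point and of the side told here as the reactant.

In the optimised saddle point the breaking bond shows a C2-O7 distance of 1.80 Å at the transition state. The forecast of 1.95 Å for C2-O7 was 0.15 Å too long, which counts as a hit. The new contact of the formyl carbon comes out as a C6-C2 distance of 2.07 Å. On this second length, the forecast of 2.05 Å for C6-C2 was 0.02 Å too short, which counts as a hit. The bond orders of the two are a bond order of 0.48 for C2-O7 and a bond order of 0.39 for C6-C2. The other two bonds of the ring carry a bond order of 1.32 for C6-C4 and a bond order of 1.43 for C4-O7. As shares of the whole change: C2-O7 stands at 56% of its change in bond order, and C6-C2 stands at 41% of its change in bond order. On average the two forming and breaking bonds stand at 48% of their change in bond order. As to where the saddle point stands between the two sides, the blind forecast that the transition state would be central holds: the saddle point is central.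

The energies come next. The calculation gives a reaction energy that comes to -0.9 kcal/mol. The back reaction faces a 49.3 kcal/mol reverse barrier above the product. For the step as told, the saddle point corresponds to a barrier of 48.3 kcal/mol above the reactant. The blind forecast of 38.0 kcal/mol for the barrier was 10.3 kcal/mol too low.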